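Bonds to make in `C1CC1[N+:5](=[CH2:4])[O-:6].C/[CH:1]=[N:2]/C>>C[C@@H:1]1[O:6][N:5](C2CC2)[CH2:4][N:2]1C`: C4-N2 and O6-C1. Nothing breaks outright: C4-N5 drops to a single bond and N2-C1 drops to a single bond. N5 stays attached to O6, and the formal plus on N5 and the formal minus on O6 are gone in the drawn product. The step drawn here, read from left to right, is a 1,3-dipolar cycloaddition of a nitrone to an imine. Partner A is `[CH2:4]=[N+:5]([O-:6])C1CC1`, which bears C4, N5 and O6, and partner B is `C/[CH:1]=[N:2]/C`, which bears C1 and N2.

Who sits where: C4 is a methylene end with two hydrogens, and N5 carries the cyclopropyl ring. C1 bears a methyl group and a hydrogen, and N2 bears a methyl group. The product is a five-membered ring.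

Note for later: by bond order is meant the Wiberg bond order in the IAO basis, by charge the IAO charge, at B3LYP-D3(BJ)/def2-SVP. Open points for the saddle point: how long are the new bonds there, how far has each come, which way does charge move, and how high is the climb?

The transition state is exo, and its reacting atoms form a ring of five. The optimised structure has lengths of 1.92 Å for C4-N2 and 2.18 Å for O6-C1 at the transition state. The finished ring has C4-N2 at 1.46 Å at the product end of the path and O6-C1 at 1.46 Å.

Now the bond orders. The bond order of O6-C1 at the transition state, 0.30, is smaller than that of C4-N2, 0.47. C4-N2 has covered 47% of the way to its product bond order at the transition state, and O6-C1 has covered 32% of the way to its product bond order. On average the two forming bonds stand at 39% of their change in bond order. The same structure comes with a synchronicity of 0.82 at the transition state. And the three old bonds, C4-N5, N2-C1 and N5-O6? The saddle point carries a bond order of 1.34 for C4-N5 at the transition state, a bond order of 1.54 for N2-C1 and a bond order of 1.15 for N5-O6. Placing the structure on the path: the transition state is early, and the path has a single stage.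

Which partner hands over electrons? Partner B has given up 0.05 e of charge at the transition state, and partner A has taken up 0.05 e of charge at the transition state. And the frontier orbitals? The two gaps come out as a gap of 6.0 eV from the HOMO of partner B to the LUMO of partner A at B3LYP-D3(BJ)/def2-SVP and a gap of 6.2 eV from the HOMO of partner A to the LUMO of partner B at B3LYP-D3(BJ)/def2-SVP.

How high is the climb? Convention for these notes: the level is ωB97X-D/def2-TZVP//B3LYP-D3(BJ)/def2-SVP in the gas phase and the energies are given in free energy (low modes after Grimme, 1 M), unless something else is named; a barrier is counted from the separated molecules. The calculation gives a 25.9 kcal/mol barrier in free energy (low modes after Grimme, 1 M) above the separated molecules at ωB97X-D/def2-TZVP//B3LYP-D3(BJ)/def2-SVP in the gas phase. Where does the step end? The computed end point is a -6.0 kcal/mol reaction energy in free energy (low modes after Grimme, 1 M) between the separate, relaxed molecules of the two sides at ωB97X-D/def2-TZVP//B3LYP-D3(BJ)/def2-SVP in the gas phase.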